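Six atoms make up the ring in which the bonds change in this reaction: `F[C:5]([CH:7]=[CH2:8])=[CH2:2].COC(=O)[C:4](CO)=[CH2:6]>>COC(=O)[C@:4]1(CO)[CH2:2][C:5](F)=[CH:7][CH2:8][CH2:6]1`. Four of them, C2, C5, C7 and C8, are the carbon chain of an open-chain diene. C2 and C8 are its two methylene ends and C5 and C7 its inner carbons; C5 carries a fluorine and C7 a single hydrogen. The other two, C6 and C4, are the double bond of the dienophile, a methyl ester. C6 is a bare methylene end, and C4 carries the methoxycarbonyl group and a hydroxymethyl group. The transition state is exo, with the methoxycarbonyl group as the reference group, and s-cis. C8-C6 forms between a methylene end of each molecule. C2-C4 forms between the methylene end beside the fluorine-bearing carbon and the carbon with the two groups. In the same step C6-C4 drops to a single bond, C5-C2 drops to a single bond, C8-C7 drops to a single bond, and C7-C5 rises to a double bond. The new six-membered carbon ring of the product has four carbon neighbours on C4, and its one double bond carries the fluorine on C5.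

Of this reaction's class 50 reactions are computed by us and summarised on a card (the numbers of one class's reactions, counted together); each is, as drawn, a Diels-Alder reaction; these reactions all pair itaconic anhydride or a monosubstituted alkene with a 1-substituted or 2-substituted open-chain diene, or a 1,1-disubstituted alkene with a 2-substituted one; for each the path counted is the one that puts the dienophile's carbonyl group on its double bond exo (away from the diene's inner carbons) and places the carbon that bears it 1,3 to the diene's substituted carbon on the new ring. Electronic energies throughout, at ωB97M-V/def2-TZVP//B3LYP-D3(BJ)/def2-SVP in the gas phase; barriers are measured from the separated molecules. Eight of ten barriers of the card lie between 15.3 kcal/mol and 22.0 kcal/mol; the median is 16.7 kcal/mol. The card's test on itself: each member is left out in turn and given the median of the others; the mean absolute error is 2.0 kcal/mol, and 72% of the estimates lie within two kcal/mol. For this reaction the estimate, the median of the other members, is 16.7 kcal/mol. Calculated, this reaction's barrier is 19.6 kcal/mol. Against the card's middle eight tenths this barrier lies inside the span. The estimate is 2.9 kcal/mol too low; this miss is larger than the card's mean error, 2.0 kcal/mol. The card tells the two forming bonds by their length: in each of its reactions the shorter one and the longer one; at the saddle point, the card has the shorter forming bond (C8-C6 here) between 2.05 Å and 2.13 Å in eight of ten reactions and estimates 2.10 Å; calculated: 2.10 Å; the card has the longer forming bond (C2-C4 here) between 2.39 Å and 2.50 Å in eight of ten reactions and estimates 2.45 Å; calculated: 2.49 Å.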